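`CC(=O)[N-:2]/[N+:9](C)=[N:7]/C(F)F.Cl[C:4]#[CH:3]>>CC(=O)[N:2]1[N:9](C)[N:7](C(F)F)[CH:3]=[C:4]1Cl`

`CC(=O)[N-:2]/[N+:9](C)=[N:7]/C(F)F.CS[C:4]#[CH:3]>>CS[C:4]1=[CH:3][N:7](C(F)F)[N:9](C)[N:2]1C(C)=O`

The two reactions drawn here belong to one class: read from left to right, each is a 1,3-dipolar cycloaddition of an azimine to an alkyne.

Both the chloro member and the methylthio member use the same azimine, a chain of three nitrogens: N2, N9 and N7. N2 carries an acetyl group and the formal negative charge. N9, in the middle, carries a methyl group and the formal positive charge. N7 carries a difluoromethyl group and is joined to N9 by a double bond. The partner in each reaction is a terminal alkyne, in which C3 bears a hydrogen and is triple-bonded to C4. In both reactions the two ends of the nitrogen chain add across the alkyne: N7-C3 forms and N2-C4 forms, and no bond breaks as drawn. N7-N9 drops to a single bond, and C3-C4 goes from a triple bond to a double bond. The one group that is changed sits on C4, an atom that gains a new bond: a chlorine atom in the chloro member, a methylthio group attached through sulfur in the methylthio member. Each product is a neutral five-membered ring of N2, N9, N7, C3 and C4, with the acetyl, methyl and difluoromethyl groups on their nitrogens, a hydrogen on C3, and the changed group on C4.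

All barriers here are electronic energies in the gas phase; the zero of both barriers is the separated molecules; both levels use one set of geometries, optimised at B3LYP-D3(BJ)/def2-SVP; no lower barrier is named where the two lie within 1.0 kcal/mol.

At B3LYP-D3(BJ)/def2-SVP, the chloro member has a barrier of 8.7 kcal/mol and the methylthio member one of 6.2 kcal/mol: the two lie 2.5 kcal/mol apart, and the methylthio member has the lower barrier.

At ωB97M-V/def2-TZVP the calculation gives 16.0 kcal/mol for the chloro member and 13.6 kcal/mol for the methylthio member; between the two lies a gap of 2.4 kcal/mol, the methylthio member being the lower.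

The barriers move by +7.3 kcal/mol for the chloro member and by +7.4 kcal/mol for the methylthio member between B3LYP-D3(BJ)/def2-SVP and ωB97M-V/def2-TZVP; taken as the methylthio member's barrier less the chloro member's, the gap is -2.5 kcal/mol at B3LYP-D3(BJ)/def2-SVP and -2.4 kcal/mol at ωB97M-V/def2-TZVP, a move of 0.1 kcal/mol.

Across 354 counted pairs of 297 reactions in this class, a barrier's move has a median size of 6.0 kcal/mol, a gap's move one of 0.5 kcal/mol, and eight of ten gaps move by no more than 1.6 kcal/mol; 213 of the pairs have a gap that is called at B3LYP-D3(BJ)/def2-SVP: at ωB97M-V/def2-TZVP the order is kept in 187 of these, turned round in 1 and too close to call in 25; this pair is one of those counted.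

With a further pair of the class in view, take the gap at B3LYP-D3(BJ)/def2-SVP as the estimate of the gap at ωB97M-V/def2-TZVP, usually to within 1.6 kcal/mol; a barrier by itself moves by 6.0 kcal/mol in the median, at least twice as far as a gap (0.5 kcal/mol); the 1.6 kcal/mol comes from the spread of the gaps' moves and says nothing of the error of either level.

Here the gap moves by 0.1 kcal/mol, which is within the allowance of 1.6 kcal/mol; the methylthio member has the lower barrier at B3LYP-D3(BJ)/def2-SVP and at ωB97M-V/def2-TZVP alike: the order holds.

How often such an estimate holds was counted on some computed cases of the class; for further cases it may hold less often.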